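`CS[C@]1(C)C[C@@H:8]2[CH:6]=[N:2][C@H:9]1[N:5]=[N:4]2`

Start with the drawing, class. C8 and C9 each carry one hydrogen, and they are the bridgeheads of a bicycle. C9 is bonded to a quaternary carbon that bears a methyl and a methylthio group, and C8 is bonded to a methylene group. Three bridges of two atoms each run between C8 and C9: the azo unit N4 and N5, the imine unit C6 and N2, and the saturated carbon pair. What happens to this frame? Here is the step: `CS[C@]1(C)C[C@@H:8]2[CH:6]=[N:2][C@H:9]1[N:5]=[N:4]2>>CS[C@]1(C)C[CH:8]=[CH:6][N:2]=[CH:9]1.[N:4]#[N:5]`. C8-N4 and N5-C9 break, and N4-N5 becomes the triple bond of dinitrogen. C8-C6 and C9-N2 rise to double bonds, and N2-C6 drops to a single bond. The step drawn here, read from left to right, is a retro-Diels-Alder loss of dinitrogen from the bicyclic adduct of an azine and an alkene.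

What would you predict from the structures alone? One would expect a strongly exothermic step. The forecaster reasoned that the stable triple bond of dinitrogen should repay the weak azo double bond and the two carbon-nitrogen single bonds with a great deal of energy. It expected the opening of the bicycle and the conjugation of the new ring to add to that. For the climb, the forecaster expected both carbon-nitrogen bonds to stretch evenly. The leaving dinitrogen and the conjugated ring should keep that barrier down.

Now for numbers. The level is ωB97M-V/def2-TZVP//B3LYP-D3(BJ)/def2-SVP in the gas phase and the energies are given in electronic energy, unless something else is named; a barrier is counted from the reactant at its lowest located minimum. How high is the climb? It comes out as a barrier in electronic energy above the reactant at its lowest located minimum at ωB97M-V/def2-TZVP//B3LYP-D3(BJ)/def2-SVP in the gas phase that comes to 10.1 kcal/mol. The blind forecast of 22.0 kcal/mol for the barrier in electronic energy above the reactant at its lowest located minimum at ωB97M-V/def2-TZVP//B3LYP-D3(BJ)/def2-SVP in the gas phase was 11.9 kcal/mol too high.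

Now change the kind of energy. Zero-point energy is the vibrational energy that a molecule keeps even in its lowest state. Include it and you reach a barrier in electronic energy with zero-point energy above the reactant at its lowest located minimum at ωB97M-V/def2-TZVP//B3LYP-D3(BJ)/def2-SVP in the gas phase that comes to 8.3 kcal/mol. Enthalpy comes next, with a barrier in enthalpy above the reactant at its lowest located minimum at ωB97M-V/def2-TZVP//B3LYP-D3(BJ)/def2-SVP in the gas phase that comes to 8.4 kcal/mol. The harmonic treatment then gives a barrier in free energy (harmonic, 1 atm) above the reactant at its lowest located minimum at ωB97M-V/def2-TZVP//B3LYP-D3(BJ)/def2-SVP in the gas phase that comes to 8.3 kcal/mol. What about the low modes? Their treatment gives a barrier in free energy (low modes after Grimme, 1 atm) above the reactant at its lowest located minimum at ωB97M-V/def2-TZVP//B3LYP-D3(BJ)/def2-SVP in the gas phase that comes to 8.2 kcal/mol. And the standard state? The two treatments give a barrier in free energy (harmonic, 1 M) above the reactant at its lowest located minimum at ωB97M-V/def2-TZVP//B3LYP-D3(BJ)/def2-SVP in the gas phase that comes to 8.3 kcal/mol and a barrier in free energy (low modes after Grimme, 1 M) above the reactant at its lowest located minimum at ωB97M-V/def2-TZVP//B3LYP-D3(BJ)/def2-SVP in the gas phase that comes to 8.2 kcal/mol.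

Next, keep the geometries and swap the functional. On the geometries optimised at B3LYP-D3(BJ)/def2-SVP, the saddle point's and those of the minima on both sides, the barrier in electronic energy above the reactant at its lowest located minimum in the gas phase comes to 6.7 kcal/mol at B3LYP-D3(BJ)/def2-SVP, 8.7 kcal/mol at M06-2X/def2-TZVP, 9.2 kcal/mol at PBE0-D3(BJ)/def2-TZVP, 10.1 kcal/mol at ωB97X-D/def2-TZVP and 10.1 kcal/mol at ωB97M-V/def2-TZVP. Take the shifts one by one. First, in electronic energy in the gas phase, the change from B3LYP-D3(BJ)/def2-SVP to M06-2X/def2-TZVP//B3LYP-D3(BJ)/def2-SVP raises the barrier, counted from the reactant at its lowest located minimum, by 2.0 kcal/mol. Next, in electronic energy in the gas phase, the change from B3LYP-D3(BJ)/def2-SVP to PBE0-D3(BJ)/def2-TZVP//B3LYP-D3(BJ)/def2-SVP raises the barrier, counted from the reactant at its lowest located minimum, by 2.5 kcal/mol. Finally, in electronic energy in the gas phase, the change from B3LYP-D3(BJ)/def2-SVP to ωB97X-D/def2-TZVP//B3LYP-D3(BJ)/def2-SVP raises the barrier, counted from the reactant at its lowest located minimum, by 3.4 kcal/mol.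

What does a continuum medium do? Going from the gas phase to a conductor-like polarizable continuum model of acetonitrile at B3LYP-D3(BJ)/def2-SVP, in electronic energy, raises the barrier, counted from the reactant at its lowest located minimum, by 2.0 kcal/mol. Likewise, going from the gas phase to the SMD (solvation model based on density) continuum model of acetonitrile at B3LYP-D3(BJ)/def2-SVP, in electronic energy, raises the barrier, counted from the reactant at its lowest located minimum, by 2.2 kcal/mol. Then, going from the gas phase to a conductor-like polarizable continuum model of toluene at B3LYP-D3(BJ)/def2-SVP, in electronic energy, raises the barrier, counted from the reactant at its lowest located minimum, by 1.1 kcal/mol.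

Where does the step lead? The path ends with a reaction energy in electronic energy between the minima at the two ends of the path at ωB97M-V/def2-TZVP//B3LYP-D3(BJ)/def2-SVP in the gas phase that comes to -38.8 kcal/mol. The same ends give a reaction energy in electronic energy between the minima at the two ends of the path at B3LYP-D3(BJ)/def2-SVP in the gas phase that comes to -37.3 kcal/mol. The separated products give a reaction energy in electronic energy between the separate, relaxed molecules of the two sides at ωB97M-V/def2-TZVP//B3LYP-D3(BJ)/def2-SVP in the gas phase that comes to -36.2 kcal/mol. The blind forecast of -42.0 kcal/mol for the reaction energy in electronic energy between the separate, relaxed molecules of the two sides at ωB97M-V/def2-TZVP//B3LYP-D3(BJ)/def2-SVP in the gas phase was 5.8 kcal/mol too low.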